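Exam question: what barrier does the double hydrogen transfer from `NC[CH2:3][NH2:9]` to `[CH2:6]=[C:8]=O` have at each level of theory, and how far do these barriers differ from the one at the level of the geometry?

Two bonds form, C8-H3 and C6-H9, and two bonds break, C3-H3 and N9-H9. H3 passes from C3 to C8, and H9 passes from N9 to C6. C6-C8 drops to a single bond, and C3-N9 rises to a double bond. The partner `[CH2:6]=[C:8]=O` ends as the aldehyde `[CH3:6][CH:8]=O`, and the diamine ends as the imine `[H]/[N:9]=[CH:3]\CN`. The second amino group of the diamine carries no change. At the saddle point the reacting atoms form a ring of six atoms: C3, H3, C8, C6, H9 and N9.

The saddle point and the minima on both sides were optimised at B3LYP-D3(BJ)/def2-SVP in the gas phase, and every other level is a single point on those structures. How high is the barrier at the level of the geometry? What do the single points give? How large is each shift?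

For the energies, the level is B3LYP-D3(BJ)/def2-SVP in the gas phase and the energies are given in electronic energy, unless something else is named; a barrier is counted from the separated molecules. The optimised structures give the step a barrier of 46.7 kcal/mol in electronic energy above the separated molecules at B3LYP-D3(BJ)/def2-SVP in the gas phase. Of the single points, the one on the same basis set comes next, with a barrier of 53.2 kcal/mol in electronic energy above the separated molecules at B3LYP/def2-SVP//B3LYP-D3(BJ)/def2-SVP in the gas phase. Then come the two single points that share a basis set of their own. One yields a barrier of 56.6 kcal/mol in electronic energy above the separated molecules at M06-2X/def2-TZVP//B3LYP-D3(BJ)/def2-SVP in the gas phase. The other yields a barrier of 56.2 kcal/mol in electronic energy above the separated molecules at ωB97M-V/def2-TZVP//B3LYP-D3(BJ)/def2-SVP in the gas phase.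

Now the two ends of the step, taken in the same order of levels. The optimised minima yield a reaction energy in electronic energy between the separate, relaxed molecules of the two sides at B3LYP-D3(BJ)/def2-SVP in the gas phase that comes to -4.9 kcal/mol. The single point on the same basis set yields a reaction energy in electronic energy between the separate, relaxed molecules of the two sides at B3LYP/def2-SVP//B3LYP-D3(BJ)/def2-SVP in the gas phase that comes to -5.0 kcal/mol. For the remaining two single points, the calculation has a reaction energy in electronic energy between the separate, relaxed molecules of the two sides at M06-2X/def2-TZVP//B3LYP-D3(BJ)/def2-SVP in the gas phase that comes to -2.4 kcal/mol, and beside it stands a reaction energy in electronic energy between the separate, relaxed molecules of the two sides at ωB97M-V/def2-TZVP//B3LYP-D3(BJ)/def2-SVP in the gas phase that comes to -3.5 kcal/mol.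

That leaves the shifts of the barrier against the level of the geometry, one level at a time. Going from B3LYP-D3(BJ)/def2-SVP to B3LYP/def2-SVP//B3LYP-D3(BJ)/def2-SVP, in electronic energy in the gas phase, raises the barrier, counted from the separated molecules, by 6.4 kcal/mol. Next, going from B3LYP-D3(BJ)/def2-SVP to M06-2X/def2-TZVP//B3LYP-D3(BJ)/def2-SVP, in electronic energy in the gas phase, raises the barrier, counted from the separated molecules, by 9.9 kcal/mol. Finally, going from B3LYP-D3(BJ)/def2-SVP to ωB97M-V/def2-TZVP//B3LYP-D3(BJ)/def2-SVP, in electronic energy in the gas phase, raises the barrier, counted from the separated molecules, by 9.5 kcal/mol.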